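Which carbon of `C=C(C#N)C#N` bonds to the methylene end of `C=C/C=C/c1cccs1`: the one with the two cyano groups, or its own methylene end?

The meta path is `c1csc(/[CH:5]=[CH:1]/[CH:7]=[CH2:3])c1.N#C[C:2](C#N)=[CH2:8]>>N#C[C:2]1(C#N)[CH2:3][CH:7]=[CH:1][C@H:5](c2cccs2)[CH2:8]1`, and the ortho path is `c1csc(/[CH:5]=[CH:1]/[CH:7]=[CH2:3])c1.N#C[C:2](C#N)=[CH2:8]>>N#C[C:2]1(C#N)[C@@H:5](c2cccs2)[CH:1]=[CH:7][CH2:3][CH2:8]1`. In the diene, C3 is the methylene end, C7 and C1 are the inner carbons, and C5 bears the thiophene ring. In the alkene, C2 bears the two cyano groups and C8 is the methylene end.

What does each path make? Two bonds form on each. On the meta path C3-C2 and C5-C8 form; on the ortho path C3-C8 and C5-C2 form. Each product holds a ring of six carbon atoms. In the meta product, C8 stands between the carbon with the cyano groups and the carbon with the thiophene ring. In the ortho product, those two carbons are direct neighbours. The remaining drawn changes are shared: C7-C1 rises to a double bond, C3-C7 drops to a single bond, C1-C5 drops to a single bond, and the bond between C2 and C8 drops to a single bond. At each transition state the reacting atoms form a ring of six atoms. What stays open is the height of each barrier and what tells the two transition states apart.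

The bond orders are of Wiberg's kind, in the IAO basis and the charges are IAO charges, at B3LYP-D3(BJ)/def2-SVP. With these in hand, how far has each new bond come on the meta path? In the calculation, C3-C2 has made 30% of its change in bond order at the meta transition state, and C5-C8 has made 48% of its change in bond order. At the meta transition state, C5-C8 is further along than C3-C2.

And on the ortho path, with the alkene joined the other way round? Here C3-C8 has made 42% of its change in bond order at the ortho transition state, and C5-C2 has made 9% of its change in bond order. C3-C8 is further along than C5-C2 at the ortho transition state.

Where do the two transition states stand on their paths? The transition state is early in both paths.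

How high are the two barriers, then? For the energies that come next, the setting, unless another is named: electronic energy, ωB97M-V/def2-TZVP//B3LYP-D3(BJ)/def2-SVP, the gas phase, with a barrier measured from the separated molecules. From the meta path to the ortho path the barrier in electronic energy above the separated molecules at ωB97M-V/def2-TZVP//B3LYP-D3(BJ)/def2-SVP in the gas phase goes down by 6.5 kcal/mol, from 14.6 kcal/mol to 8.1 kcal/mol. The ortho path is favoured over the meta path, of the paths computed. Beside these stands a second pair of barriers, from the level of the geometries, where the barrier in electronic energy above the separated molecules at B3LYP-D3(BJ)/def2-SVP in the gas phase on the meta path, 10.0 kcal/mol, is higher than that on the ortho path, -0.4 kcal/mol.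

Do the two products differ in energy? The reaction energy in electronic energy between the separate, relaxed molecules of the two sides at ωB97M-V/def2-TZVP//B3LYP-D3(BJ)/def2-SVP in the gas phase on the meta path, -43.2 kcal/mol, and that on the ortho path, -43.3 kcal/mol, are about the same.

Which atoms of the forming ring differ in charge between the two transition states? The alkene carbons come up for inspection with -0.23 e on C8 at the meta transition state and -0.21 e on C8 at the ortho transition state. The carbon with the cyano groups shows -0.10 e on C2 at the meta transition state and -0.13 e on C2 at the ortho transition state. The carbon with the thiophene ring shows -0.10 e on C5 at the meta transition state and -0.08 e on C5 at the ortho transition state. At the methylene end of the diene, the charge on C3 at the ortho transition state, -0.26 e, is more negative than that at the meta transition state, -0.22 e.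

Does the charge on C3 at the transition state go along with the barrier here?

In this pair the lower barrier in electronic energy above the separated molecules at ωB97M-V/def2-TZVP//B3LYP-D3(BJ)/def2-SVP in the gas phase goes with the more negative charge on C3 at the transition state.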